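I begin with the drawing: `[N-:7]=[N+:5]=[O:2].C[C:1](C1OCCO1)=[CH2:3]>>C[C@:1]1(C2OCCO2)[N:7]=[N:5][O:2][CH2:3]1`. On these structures the forecaster thought of a reluctant dipole.

The step drawn here, read from left to right, is a 1,3-dipolar cycloaddition of nitrous oxide to an alkene. Partner A is `[N-:7]=[N+:5]=[O:2]`, which bears O2, N5 and N7, and partner B is `[CH2:3]=[C:1](C)C1OCCO1`, which bears C1 and C3.

I read the atoms. O2 and N7 are the two ends of partner A, with N5 between them. C1 and C3 are the two carbons of the double bond in partner B. C1 carries a methyl group and a dioxolane ring. C3 is the methylene end. O2-C3 forms. N7-C1 forms. C3-C1 drops to a single bond, and O2-N5 drops to a single bond as well. The product holds a five-membered ring. That much is fixed by the drawing.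

Now the reasoning from the structures alone. The forecaster reasoned that the frontier orbitals of partner A would lie far from those of partner B. It argued that bending partner A would have to be paid for at the transition state. It judged that N7 would do better at C3 by its orbitals. The forecaster thought that C1 would be an awkward target because the methyl group and the dioxolane ring stand around it. It concluded that this union should have the higher of the two possible barriers.

Then the lengths. The forecaster reasoned that N7-C1 should be the longer forming bond because N7 approaches the hindered carbon. It expected O2-C3 to be the shorter one, at the open methylene end. The forecaster pictured the transition state in the middle of the path. It reasoned that both forming bonds would still be stretched and that the reaction would release energy only mildly.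

I leave the drawing now and open the calculation. Here the level is ωB97X-D/def2-TZVP//B3LYP-D3(BJ)/def2-SVP in the gas phase, energies are told in electronic energy and a barrier is measured from the separated molecules, save where something else is named. How many stages does the path have? The path runs in one stage.

How high is the climb? I take two figures, one after the other. The calculation offers a 23.6 kcal/mol barrier above the separated molecules, in electronic energy at B3LYP-D3(BJ)/def2-SVP in the gas phase. It also arrives at a 32.0 kcal/mol barrier above the separated molecules, in electronic energy at ωB97X-D/def2-TZVP//B3LYP-D3(BJ)/def2-SVP in the gas phase. The blind forecast of 34.0 kcal/mol for the barrier in electronic energy above the separated molecules at ωB97X-D/def2-TZVP//B3LYP-D3(BJ)/def2-SVP in the gas phase was 2.0 kcal/mol too high, which counts as a hit.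

Where does the path end? The step comes with a reaction energy that comes to -9.2 kcal/mol between the separate, relaxed molecules of the two sides, in electronic energy at ωB97X-D/def2-TZVP//B3LYP-D3(BJ)/def2-SVP in the gas phase. I commit to that and move on.

Who pays for the climb? I split the transition state into its two partners. The electronic distortion energy of partner A at B3LYP-D3(BJ)/def2-SVP in the gas phase, 33.7 kcal/mol, is larger than that of partner B, 10.6 kcal/mol. Against this stands an electronic interaction energy of -20.6 kcal/mol between the two distorted partners at the transition state at B3LYP-D3(BJ)/def2-SVP in the gas phase.

Now the orbitals, one partner at a time. Partner A has the HOMO of partner A at -9.4 eV at B3LYP-D3(BJ)/def2-SVP and the LUMO of partner A at -0.5 eV at B3LYP-D3(BJ)/def2-SVP. Partner B has the HOMO of partner B at -6.9 eV at B3LYP-D3(BJ)/def2-SVP and the LUMO of partner B at 0.3 eV at B3LYP-D3(BJ)/def2-SVP. The gap from the HOMO of partner B to the LUMO of partner A at B3LYP-D3(BJ)/def2-SVP, 6.4 eV, is smaller than the gap from the HOMO of partner A to the LUMO of partner B at B3LYP-D3(BJ)/def2-SVP, 9.7 eV.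

Next the geometry, one forming bond at a time. The optimised structure has O2-C3 measuring 2.07 Å at the transition state. The forecast of 2.10 Å for O2-C3 was 0.03 Å too long, which counts as a hit. The same structure has N7-C1 measuring 2.05 Å. The forecast of 2.25 Å for N7-C1 was 0.20 Å too long. For scale, the ring of the product has O2-C3 measuring 1.44 Å at the product end of the path and N7-C1 measuring 1.48 Å.

Lengths alone leave me short of the electrons, so I turn to those. Bond orders are Wiberg bond orders in the IAO basis and charges are IAO charges, at B3LYP-D3(BJ)/def2-SVP. Has charge moved between the partners? Partner B has given up 0.15 e of charge at the transition state, and partner A has taken up 0.15 e of charge at the transition state. I check one atom of partner B. The calculation has C3 with a charge of -0.31 e at the reactant end of the path and C3 with a charge of -0.21 e at the transition state.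

How far have the bonds come? The forming bonds go like this: the bond order of O2-C3 at the transition state, 0.35, and that of N7-C1, 0.40, are about the same. Inside the partners I find an O2-N5 bond order of 1.39 at the transition state, a C3-C1 bond order of 1.47 and an N7-N5 bond order of 2.10. O2-C3 has made 37% of its change in bond order, and N7-C1 has made 42% of its change in bond order. On average the two forming bonds stand at 40% of their change in bond order. The two forming bonds share a synchronicity of 0.94 at the transition state. On the place of this point along the path, the blind forecast that the transition state would be central does not hold: the saddle point is early.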